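Take this step, class: `COC(=O)C[C:2]#[N+:8][S-:6].CS[C:7](C)=[CH2:4]>>COC(=O)C[C:2]1=[N:8][S:6][CH2:4][C@:7]1(C)SC`. Two bonds have to be made, C2-C7 and S6-C4. Nothing in the drawing breaks outright: C2-N8 drops to a double bond, and C7-C4 drops to a single bond. What closes the ring? The three-atom chain C2, N8, S6 takes the alkene carbons C7 and C4 onto its two ends. C7 bears a methyl group and a methylthio group, and both stay on it, while C4 is the methylene end.

As drawn, from left to right, this step is a 1,3-dipolar cycloaddition of a nitrile sulfide to an alkene.

So here are your questions. How high is the barrier of this step? What becomes of that number when you change the kind of energy you count in? And what becomes of it when you keep the geometries and change the method? You have one saddle point and several correct numbers.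

The level is ωB97M-V/def2-TZVP//B3LYP-D3(BJ)/def2-SVP in the gas phase and the energies are given in electronic energy, unless something else is named; a barrier is counted from the separated molecules. Where do you start? With the bare number: the calculation finds a barrier in electronic energy above the separated molecules at ωB97M-V/def2-TZVP//B3LYP-D3(BJ)/def2-SVP in the gas phase that comes to 11.4 kcal/mol. What comes with zero-point energy? You have a barrier in electronic energy with zero-point energy above the separated molecules at ωB97M-V/def2-TZVP//B3LYP-D3(BJ)/def2-SVP in the gas phase that comes to 12.3 kcal/mol. And enthalpy? Here you read a barrier in enthalpy above the separated molecules at ωB97M-V/def2-TZVP//B3LYP-D3(BJ)/def2-SVP in the gas phase that comes to 11.9 kcal/mol.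

Free energy is next, and the calculation arrives at a barrier in free energy (harmonic, 1 atm) above the separated molecules at ωB97M-V/def2-TZVP//B3LYP-D3(BJ)/def2-SVP in the gas phase that comes to 26.2 kcal/mol. Now turn to the treatment of the low modes: you get a barrier in free energy (low modes after Grimme, 1 atm) above the separated molecules at ωB97M-V/def2-TZVP//B3LYP-D3(BJ)/def2-SVP in the gas phase that comes to 26.6 kcal/mol.

What is a standard state? It is the reference concentration at which every dissolved species is taken to stand when a free energy is quoted. Change that state, and the harmonic route gives a barrier in free energy (harmonic, 1 M) above the separated molecules at ωB97M-V/def2-TZVP//B3LYP-D3(BJ)/def2-SVP in the gas phase that comes to 24.3 kcal/mol. The other route gives a barrier in free energy (low modes after Grimme, 1 M) above the separated molecules at ωB97M-V/def2-TZVP//B3LYP-D3(BJ)/def2-SVP in the gas phase that comes to 24.7 kcal/mol.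

Now hold the geometries and vary the method. With the saddle point and the minima on both sides kept as optimised at B3LYP-D3(BJ)/def2-SVP, the barrier in electronic energy above the separated molecules in the gas phase comes to 5.3 kcal/mol at B3LYP-D3(BJ)/def2-SVP, 10.6 kcal/mol at M06-2X/6-31G(d), 13.5 kcal/mol at M06-2X/def2-TZVP, 10.4 kcal/mol at ωB97X-D/def2-SVP and 11.4 kcal/mol at ωB97M-V/def2-TZVP. How does each method compare with the one that made the geometries? Take them one at a time: set against B3LYP-D3(BJ)/def2-SVP, M06-2X/6-31G(d)//B3LYP-D3(BJ)/def2-SVP raises the barrier, counted from the separated molecules, by 5.4 kcal/mol, both in electronic energy in the gas phase. Next, set against B3LYP-D3(BJ)/def2-SVP, M06-2X/def2-TZVP//B3LYP-D3(BJ)/def2-SVP raises the barrier, counted from the separated molecules, by 8.2 kcal/mol, both in electronic energy in the gas phase. And finally, set against B3LYP-D3(BJ)/def2-SVP, ωB97X-D/def2-SVP//B3LYP-D3(BJ)/def2-SVP raises the barrier, counted from the separated molecules, by 5.1 kcal/mol, both in electronic energy in the gas phase.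

Where does the step lead? It leads to a product with a five-membered ring. The step shows a -42.1 kcal/mol reaction energy in electronic energy between the minima at the two ends of the path at ωB97M-V/def2-TZVP//B3LYP-D3(BJ)/def2-SVP in the gas phase. It also shows a -32.9 kcal/mol reaction energy in electronic energy between the minima at the two ends of the path at B3LYP-D3(BJ)/def2-SVP in the gas phase.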